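`O=[N+]([O-])[C:6]([CH2:3][CH2:1][CH:4]=[CH2:5])=[CH2:9]`

What has to be made and what has to be broken? C5-C9 forms and C1-C3 breaks. That is read directly from the labelled reaction, `O=[N+]([O-])[C:6]([CH2:3][CH2:1][CH:4]=[CH2:5])=[CH2:9]>>O=[N+]([O-])[C:6](=[CH2:3])[CH2:9][CH2:5][CH:4]=[CH2:1]`. Around these two bonds the double bonds move over. C5-C4 drops to a single bond, and C4-C1 rises to a double bond. On the side that bears the nitro group, C6-C9 drops to a single bond, and C3-C6 rises to a double bond. The nitro group stays on C6 throughout.

What does the molecule become? The reactant is `C=CCCC(=C)[N+](=O)[O-]` and the product is `C=CCCC(=C)[N+](=O)[O-]`. The atoms have changed places while the drawn structure is the same on both sides.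

What shape do the reacting atoms take at the saddle point? There C1, C3, C6, C9, C5 and C4 form a ring of six atoms, a chair. The saddle point and the minima on both sides were optimised at B3LYP-D3(BJ)/def2-SVP in the gas phase; every other level is a single point on those structures.

How high is the climb, and how far does the number depend on the level that is asked? A convention has to stand before any answer: energies are given in electronic energy at B3LYP-D3(BJ)/def2-SVP in the gas phase, unless something else is named, and a barrier is counted from the reactant at its lowest located minimum.

At the geometry's own level the calculation finds a barrier in electronic energy above the reactant at its lowest located minimum at B3LYP-D3(BJ)/def2-SVP in the gas phase that comes to 24.7 kcal/mol. What does the next level say of the same saddle point? It returns a barrier in electronic energy above the reactant at its lowest located minimum at PBE0-D3(BJ)/def2-TZVP//B3LYP-D3(BJ)/def2-SVP in the gas phase that comes to 22.6 kcal/mol. And the third level? There the result is a barrier in electronic energy above the reactant at its lowest located minimum at ωB97M-V/def2-TZVP//B3LYP-D3(BJ)/def2-SVP in the gas phase that comes to 30.3 kcal/mol.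

What separates the two sides in energy? For the geometry's own level the computed answer is a reaction energy in electronic energy between the separate, relaxed molecules of the two sides at B3LYP-D3(BJ)/def2-SVP in the gas phase that comes to 0.0 kcal/mol. The next level has a reaction energy in electronic energy between the separate, relaxed molecules of the two sides at PBE0-D3(BJ)/def2-TZVP//B3LYP-D3(BJ)/def2-SVP in the gas phase that comes to 0.0 kcal/mol. The third has a reaction energy in electronic energy between the separate, relaxed molecules of the two sides at ωB97M-V/def2-TZVP//B3LYP-D3(BJ)/def2-SVP in the gas phase that comes to 0.0 kcal/mol.

Which way, and by how much, does each of the other two levels stand from the geometry's own? In electronic energy in the gas phase, the change from B3LYP-D3(BJ)/def2-SVP to PBE0-D3(BJ)/def2-TZVP//B3LYP-D3(BJ)/def2-SVP lowers the barrier, counted from the reactant at its lowest located minimum, by 2.1 kcal/mol. In electronic energy in the gas phase, the change from B3LYP-D3(BJ)/def2-SVP to ωB97M-V/def2-TZVP//B3LYP-D3(BJ)/def2-SVP raises the barrier, counted from the reactant at its lowest located minimum, by 5.6 kcal/mol.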